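We start at the reactant end of the path, with each bond as drawn in the two separate molecules. The whole step on our board is `C[c:4]1[n:5][n:11][cH:2][n:3][n:10]1.COC(=O)[C:9](SC)=[CH2:1]>>COC(=O)[C@@:9]1(SC)[C@:4]2(C)[N:5]=[N:11][C@@H:2]([N:3]=[N:10]2)[CH2:1]1`. As drawn, from left to right, this step is a Diels-Alder reaction of an azine with an alkene.

Let us read the two molecules slowly. The ring of `C[c:4]1[n:5][n:11][cH:2][n:3][n:10]1` is six-membered, with four nitrogens and two carbons, and we walk round it as C4, N5, N11, C2, N3, N10. C4 carries the methyl group and C2 carries a hydrogen. The two carbons stand opposite each other in the ring, with two nitrogens on either side between them. The alkene `[CH2:1]=[C:9](SC)C(=O)OC` has two different ends: C9 bears the ester group and the methylsulfanyl group, and C1 is a methylene end.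

Now we look across the arrow at `COC(=O)[C@:9]1(SC)[CH2:1][C@H:2]2[N:11]=[N:5][C@:4]1(C)[N:10]=[N:3]2`. Two bonds form, C4-C9 and C2-C1. C4 and C2 are then linked three ways: through N5 and N11, through N10 and N3, and through C9 and C1. C9-C1 drops to a single bond. In the drawn ring, C4-N5, C4-N10, N3-C2 and N11-C2 each drop to a single bond, while N5-N11 and N10-N3 each rise to a double bond.

Before we follow these atoms, we agree on our terms. Energies are given in electronic energy at B3LYP-D3(BJ)/def2-SVP in the gas phase, unless something else is named, and a barrier is counted from the complex of the two partners. Also, by bond order is meant the Wiberg bond order in the IAO basis.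

We keep our eyes on two pairs of atoms, C4 with C9 and C2 with C1. 4% into the stretch of the path in which the bonds change, the electronic energy at B3LYP-D3(BJ)/def2-SVP in the gas phase stands at 7.5 kcal/mol above the complex of the two partners; C4-C9 is 2.86 Å long (bond order 0.03), C2-C1 is 2.45 Å long (0.09).

How high does the energy stand at the transition state that joins C4 to C9 and C2 to C1? The calculation gives a barrier of 19.2 kcal/mol in electronic energy above the complex of the two partners at B3LYP-D3(BJ)/def2-SVP in the gas phase. Beside it stands a barrier of 23.7 kcal/mol in electronic energy above the complex of the two partners at ωB97M-V/def2-TZVP//B3LYP-D3(BJ)/def2-SVP in the gas phase.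

And where on the way does the transition state for C4-C9 and C2-C1 lie? The transition state lies at 42% of the stretch of the path in which the bonds change.

Do C4-C9 and C2-C1 change together, or one after the other? Along the path C2-C1 changes before C4-C9. C2-C1 is half changed at 38% of the stretch of the path in which the bonds change, and C4-C9 is half changed at 70% of that stretch. Along the path the bonds change in one stage.

How far have the bond changes come by the time the path crosses that transition state? Judged by how far the bond changes have come at the transition state, 39% on average (under 40% early, over 60% late), the transition state is early; the per cent of the stretch says where it lies on the way, which is another measure.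

We turn once more to the pairs C4 with C9 and C2 with C1. 98% into the stretch of the path in which the bonds change, the electronic energy at B3LYP-D3(BJ)/def2-SVP in the gas phase stands at 3.6 kcal/mol above the complex of the two partners; C4-C9 is 1.75 Å long (bond order 0.79), C2-C1 is 1.56 Å long (0.93).

The point at 98% of that stretch is not the path's end: its energy stands 6.1 kcal/mol above the minimum at the product end of the path. The calculation has a reaction energy in electronic energy between the minima at the two ends of the path at B3LYP-D3(BJ)/def2-SVP in the gas phase that comes to -2.5 kcal/mol. For steps of this kind the more reliable ωB97M-V/def2-TZVP puts the reaction energy about 6 kcal/mol lower than B3LYP-D3(BJ)/def2-SVP does, which would make it about -8 kcal/mol for this step.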